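Which bonds change between the two molecules of this step, and what stands at the atoms that carry them? In `C=C[CH:8]=[C:1]=O`, a vinyl group and one hydrogen sit on C8, and C8 is doubly bonded to C1, the ketene carbon that carries the oxygen. In `C1CO[CH:3]=[CH:4]C1`, a six-membered ring of five carbons and one oxygen, the ring oxygen and one hydrogen sit on C3, a ring methylene group and one hydrogen sit on C4, and C3 and C4 share the ring's one double bond. The step as drawn is `C=C[CH:8]=[C:1]=O.C1CO[CH:3]=[CH:4]C1>>C=C[C@@H:8]1[C:1](=O)[C@H:4]2CCCO[C@@H:3]12`. The step drawn here, read from left to right, is a [2+2] cycloaddition of a ketene with an alkene to a cyclobutanone. C8-C3 forms and C1-C4 forms, two new bonds between the molecules. C8-C1 drops to a single bond. C4-C3 drops to a single bond. C1 ends as a carbonyl carbon between C8 and C4. In `C=C[C@@H:8]1[C:1](=O)[C@H:4]2CCCO[C@@H:3]12`, the four-membered ring of C8, C1, C4 and C3 shares C3-C4 with the six-membered ring. C8, C3 and C4 each end with one hydrogen and three other neighbours, and the product is drawn with a defined configuration at each of them. A solvent model enters by single points alone, on the geometries optimised in the gas phase; barriers are told in electronic energy, at B3LYP-D3(BJ)/def2-SVP; every barrier is taken from the separated molecules. The barrier of this step is 11.6 kcal/mol in the gas phase, 8.1 kcal/mol in a conductor-like polarizable continuum model of toluene, a shift of -3.5 kcal/mol with the change of medium. In the class as counted, 79 steps, the shift of the barrier has -1.7 kcal/mol as its median and -3.1 kcal/mol to -0.9 kcal/mol as the span of eight in ten; this step is one of the counted; it lies below that span. If a further step of this class is in question, to get the barrier in the conductor-like model of toluene, take 1.7 kcal/mol off the one in the gas phase; the margin that goes with the estimate is 1.4 kcal/mol, the farthest that the span runs from its median; the margin is on the shift alone, not on how true the continuum model is; the margin of this class is larger than half of its median shift (1.4 kcal/mol against 1.7 kcal/mol): in eight of ten counted steps the barrier shifts the same way, by -3.1 kcal/mol at one end and -0.9 kcal/mol at the other. With this step's own numbers the rule reads 11.6 kcal/mol less 1.7 kcal/mol, or 9.9 kcal/mol; the calculation in the conductor-like model of toluene gives 8.1 kcal/mol, a distance of 1.8 kcal/mol, outside the margin; the barrier in the gas phase, left as it is, lies 3.5 kcal/mol from the value computed in the conductor-like model of toluene.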